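`[N-:4]=[N+:6]=[O:9].CCC[C:8](C)=[CH2:2]`

Study notes, one step. C8 carries a methyl group and a propyl chain, and C2 next to it is a bare methylene end. On the other partner, N4 and O9 are the two ends of the nitrogen-nitrogen-oxygen chain, with N6 between them. As drawn: `[N-:4]=[N+:6]=[O:9].CCC[C:8](C)=[CH2:2]>>CCC[C@:8]1(C)[N:4]=[N:6][O:9][CH2:2]1`. As drawn, from left to right, this step is a 1,3-dipolar cycloaddition of nitrous oxide to an alkene. Two bonds form, O9-C2 and N4-C8. The drawn product holds a five-membered ring.

The forecaster reasoned that nitrous oxide should be a sluggish dipole. It thought the frontier orbital gap to an ordinary alkene would be large and expected the bending of the linear dipole to cost energy. The forecaster argued that the alkyl groups on C8 would raise the occupied orbital of the alkene and help a little. The forecaster judged that a bond to a carbon becoming quaternary would carry some penalty. For the reaction energy, the forecaster reasoned that two new single bonds should outweigh the alkene pi bond and one pi component of the dipole. It expected the weak nitrogen-oxygen single bond in the ring and the stabilisation lost by the dipole to take back part of that gain. The forecaster concluded that the step should still release energy overall.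

Convention for everything below: unless something else is named, barriers are counted from the separated molecules and given in electronic energy, in the gas phase, at ωB97M-V/def2-TZVP//B3LYP-D3(BJ)/def2-SVP. The saddle point of this step has a barrier of 30.0 kcal/mol at ωB97M-V/def2-TZVP//B3LYP-D3(BJ)/def2-SVP in the gas phase, in electronic energy, above the separated molecules. The blind forecast of 29.0 kcal/mol for the barrier in electronic energy above the separated molecules at ωB97M-V/def2-TZVP//B3LYP-D3(BJ)/def2-SVP in the gas phase lies 1.0 kcal/mol under the calculated value and counts as a hit.

Now the ladder of energy kinds. Zero-point energy is the vibrational energy that a molecule retains even in its lowest vibrational state. With that term the step has a barrier of 30.9 kcal/mol at ωB97M-V/def2-TZVP//B3LYP-D3(BJ)/def2-SVP in the gas phase, in electronic energy with zero-point energy, above the separated molecules. The barrier, counted from the separated molecules, moves by 0.9 kcal/mol when electronic energy with zero-point energy takes the place of electronic energy at B3LYP-D3(BJ)/def2-SVP in the gas phase: the two values count as about the same. Enthalpy comes next, with a barrier of 30.1 kcal/mol at ωB97M-V/def2-TZVP//B3LYP-D3(BJ)/def2-SVP in the gas phase, in enthalpy, above the separated molecules. The harmonic free energy gives a barrier of 41.9 kcal/mol at ωB97M-V/def2-TZVP//B3LYP-D3(BJ)/def2-SVP in the gas phase, in free energy (harmonic, 1 atm), above the separated molecules. The barrier, counted from the separated molecules, rises by 11.9 kcal/mol when free energy (harmonic, 1 atm) takes the place of electronic energy at B3LYP-D3(BJ)/def2-SVP in the gas phase. With the low modes after Grimme the step shows a barrier of 42.0 kcal/mol at ωB97M-V/def2-TZVP//B3LYP-D3(BJ)/def2-SVP in the gas phase, in free energy (low modes after Grimme, 1 atm), above the separated molecules. The other standard state brings a barrier of 40.0 kcal/mol at ωB97M-V/def2-TZVP//B3LYP-D3(BJ)/def2-SVP in the gas phase, in free energy (harmonic, 1 M), above the separated molecules, and beside it stands a barrier of 40.1 kcal/mol at ωB97M-V/def2-TZVP//B3LYP-D3(BJ)/def2-SVP in the gas phase, in free energy (low modes after Grimme, 1 M), above the separated molecules.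

So far every count started from the separated molecules. The other zero is the complex of the two partners, and from there the calculation has a barrier of 32.3 kcal/mol at ωB97M-V/def2-TZVP//B3LYP-D3(BJ)/def2-SVP in the gas phase, in electronic energy, above the complex of the two partners. The same zero carries a barrier of 35.2 kcal/mol at ωB97M-V/def2-TZVP//B3LYP-D3(BJ)/def2-SVP in the gas phase, in free energy (low modes after Grimme, 1 atm), above the complex of the two partners. Counted from the complex of the two partners the barrier in electronic energy at B3LYP-D3(BJ)/def2-SVP in the gas phase is 3.3 kcal/mol higher than counted from the separated molecules. Keep basis-set superposition in mind: with a double-zeta basis, partners that sit close use each other's basis functions, so the complex and the saddle point both come out a few kcal/mol too low relative to the separated molecules.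

Last, where the step leads. The step has a -4.0 kcal/mol reaction energy at B3LYP-D3(BJ)/def2-SVP in the gas phase, in electronic energy, between the minima at the two ends of the path. The path shows a -9.8 kcal/mol reaction energy at ωB97M-V/def2-TZVP//B3LYP-D3(BJ)/def2-SVP in the gas phase, in electronic energy, between the minima at the two ends of the path. The calculation reports a -12.9 kcal/mol reaction energy at ωB97M-V/def2-TZVP//B3LYP-D3(BJ)/def2-SVP in the gas phase, in electronic energy, between the separate, relaxed molecules of the two sides. The blind forecast of -15.0 kcal/mol for the reaction energy in electronic energy between the separate, relaxed molecules of the two sides at ωB97M-V/def2-TZVP//B3LYP-D3(BJ)/def2-SVP in the gas phase lies 2.1 kcal/mol under the calculated value.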